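What could the forecaster see? It saw the structures, the bonds that change, the level, the medium and the question asked. It could see no number from the calculation. I start where it started, with the step as drawn: `C/[N:6]=[C:9](\c1cccnc1)[O:8][C:3](C)=O>>C[N:6]([C:9](c1cccnc1)=[O:8])[C:3](C)=O`. The step drawn here, read from left to right, is a Mumm rearrangement.

I read the left side atom by atom. C3 is the carbonyl carbon of an acetyl group, and it is bonded to O8. O8 is bonded to C9. C9 carries a pyridine ring and a double bond to N6. N6 carries a methyl group. Now the right side. N6 carries the methyl group, C3 and C9, and C9 has its double bond to O8. So N6-C3 forms and O8-C3 breaks. C9-O8 rises to a double bond, and C9-N6 drops to a single bond. The pyridine ring and the methyl group keep all their bonds.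

Next I retell the forecaster's reasoning. The forecaster pictured one tight cyclic transition state holding N6, C9, O8 and C3. The forecaster reasoned that the lone pair of N6 could reach C3 with no prior isomerization. The forecaster thought N6 would approach C3 at a poor angle while O8-C3 was only partly broken. It concluded that this poor approach would set the height of the barrier. The forecaster thought the effects of the pyridine ring on N6 and C9 would roughly cancel. The forecaster expected both partial bonds at C3 to be stretched to similar lengths. The forecaster expected N6-C3 to come out a little shorter than O8-C3 because it thought nitrogen the stronger nucleophile. The forecaster judged the cyclic arrangement symmetric, and it concluded that the transition state would be central.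

Now I turn to the calculation. I fix the ground for the energies. The level is ωB97X-D/def2-TZVP//B3LYP-D3(BJ)/def2-SVP in the gas phase and the energies are given in electronic energy, unless something else is named; a barrier is counted from the reactant at its lowest located minimum.

I take the two ends of the step. The calculation assigns them a -17.0 kcal/mol reaction energy in electronic energy between the separate, relaxed molecules of the two sides at ωB97X-D/def2-TZVP//B3LYP-D3(BJ)/def2-SVP in the gas phase.

Now the climb between those ends. The computed path carries a 19.3 kcal/mol barrier in electronic energy above the reactant at its lowest located minimum at ωB97X-D/def2-TZVP//B3LYP-D3(BJ)/def2-SVP in the gas phase. The blind forecast of 27.0 kcal/mol for the barrier in electronic energy above the reactant at its lowest located minimum at ωB97X-D/def2-TZVP//B3LYP-D3(BJ)/def2-SVP in the gas phase came out 7.7 kcal/mol too high.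

I move to the geometry at the top of that climb, and I take the breaking bond. The path opens with an O8-C3 distance of 1.39 Å at the reactant end of the path. The optimised saddle point has an O8-C3 distance of 1.74 Å at the transition state. The forecast of 1.82 Å for O8-C3 came out 0.08 Å too long, which counts as a hit.

The forming bond is next. The path finishes with an N6-C3 distance of 1.42 Å at the product end of the path. Going back along it, I find an N6-C3 distance of 1.91 Å at the transition state. The forecast of 1.78 Å for N6-C3 came out 0.13 Å too short, which counts as a hit. But the guess that N6-C3 would be a little shorter than O8-C3 does not hold: N6-C3 is the longer of the two at the transition state.

Lengths alone stop here, so I switch to electrons. The charges are IAO charges and the bond orders are of Wiberg's kind, in the IAO basis, at B3LYP-D3(BJ)/def2-SVP.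

I stay at the saddle point. The two bonds at C3 carry a bond order of 0.41 for N6-C3 at the transition state and a bond order of 0.49 for O8-C3. The two bonds at C9 carry a bond order of 1.26 for C9-O8 and a bond order of 1.55 for C9-N6.

Now the atoms, one at a time, each with its starting value beside it. The oxygen starts with a charge of -0.33 e on O8 at the reactant end of the path and arrives at a charge of -0.44 e on O8 at the transition state. On the nitrogen I note a charge of -0.32 e on N6 at the reactant end of the path, then a charge of -0.28 e on N6 at the transition state. The acetyl carbon has a charge of 0.54 e on C3 at the reactant end of the path, then a charge of 0.51 e on C3 at the transition state.

How far along is each bond at the top? N6-C3 has made 38% of its change in bond order. O8-C3 has made 50% of its change in bond order. The two forming and breaking bonds have made 44% of their change in bond order on average. For this pair the calculation has a synchronicity of 0.87 at the transition state.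

That leaves the look of the saddle point as a whole. The blind forecast that the transition state would be central holds: the transition state is central.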